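In `F[C:12]1=[CH:5][CH2:1][CH2:3][CH:2]=[CH:6]1.[CH2:10]=[CH2:4]>>F[c:12]1[cH:5][cH:1][cH:3][cH:2][cH:6]1.[CH3:10][CH3:4]`, the bonds to be made are H1-C10 and H3-C4, and the bonds to be broken are H1-C1 and C3-H3.

As drawn, from left to right, this step is a transfer of two hydrogens from a dihydroarene to an alkene, drawn as one step.

What are the two molecules on the left? `F[C:12]1=[CH:5][CH2:1][CH2:3][CH:2]=[CH:6]1` is a six-membered carbon ring with a fluorine on C12 and two double bonds, C12-C5 and C2-C6. `[CH2:10]=[CH2:4]` is ethene, with the double bond C10-C4 and two hydrogens on each carbon.

What stands at the carbons that give up hydrogen? C1 and C3 are the two methylene carbons of the ring, directly bonded to each other. Each carries two hydrogens, H1 being one of those on C1 and H3 one of those on C3.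

What stands on the right? `F[c:12]1[cH:5][cH:1][cH:3][cH:2][cH:6]1` is fluorobenzene and `[CH3:10][CH3:4]` is ethane. In the ring, C1-C3, C1-C5, C3-C2 and C6-C12 gain double-bond character. C2-C6 and C12-C5, drawn double on the left, are bonds of the benzene ring on the right. C10-C4 drops to a single bond.

The geometries, the harmonic frequencies and the energies all come from one level, B3LYP-D3(BJ)/def2-SVP in the gas phase; both reaction energies are differences between the separate, relaxed molecules of the two sides, product side less reactant side; the class is one in which two molecules become two others. The correction of this step is +1.2 kcal/mol: its reaction energy is -43.9 kcal/mol in electronic energy and -42.7 kcal/mol with zero-point energy. Zero-point energy is what vibrations hold even at absolute zero: the correction is the product side's zero-point energy less the reactant side's. For the 2,071 computed steps of whatever class in which two molecules become two others, the largest with 23 non-hydrogen atoms, the median of the corrections is +1.2 kcal/mol and four in five fall between -0.2 kcal/mol and +1.8 kcal/mol; where no class is known, add 1.2 kcal/mol to the electronic reaction energy and keep a margin of 1.4 kcal/mol. A step run backwards has the opposite correction, though, so that estimate holds only for steps like those counted. Counting this class alone, 42 steps give a median correction of +1.2 kcal/mol, four in five between +0.8 kcal/mol and +1.4 kcal/mol; this step lies inside that range. On a further step of the class the estimate of the reaction energy with zero-point energy is its electronic reaction energy plus 1.2 kcal/mol, give or take 0.4 kcal/mol, as far as that range reaches from the median; what the margin covers is the correction's spread, not the error of a reaction energy. For this step the coarser estimate, -42.7 kcal/mol, meets the computed value to the tenth. The class's rule on this step: -43.9 kcal/mol plus 1.2 kcal/mol gives -42.7 kcal/mol, which is the computed value to the tenth; here the two rules come equally near.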